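Put yourself in the forecaster's seat. You have the structures, the list of bonds that change and the question, and you have no number from the calculation. Here is the step as drawn: `C[C@@H:7]([CH:4]=O)[C:8](=O)[CH:3]=O>>C[C@H:7]([CH:3]=O)[C:8](=O)[CH:4]=O`. What can you read off it? On the left, C7 carries a methyl group, a hydrogen and the formyl carbon C4, and it is joined to the ketone carbon C8. C8 in turn carries the formyl carbon C3. On the right the two formyl carbons have swapped posts: C3 is bonded to C7, and C4 to C8. So C7-C3 and C8-C4 form, while C7-C4 and C8-C3 break. The reacting atoms C3, C4, C7 and C8 form a ring of four atoms at the transition state.

What can you reason from that alone? The forecaster reasoned that the two formyl groups would trade places in one concerted motion. It pictured both migrating carbons straddling the central pair, each partly bound to both ends. It reasoned that reactant and product were the same compound, so the transition state should be central. And the cost? The forecaster argued that an exchange of this kind would be orbitally awkward. It thought that holding two bridging groups over one bond would add to the cost. It expected some help from the carbonyl groups, which could accept electron density during the shift. The forecaster inferred one figure for the barrier from these points. The forecaster assumed that C7-C3 and C7-C4 should share one length, with one forming and one breaking in the same degenerate sense. It drew that length from what it thought partial bonds in bridged arrays should measure.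

How high is the climb? Energies are given in electronic energy at ωB97M-V/def2-TZVP//B3LYP-D3(BJ)/def2-SVP in the gas phase, unless something else is named, and a barrier is counted from the minimum at the reactant end of the path. The calculation gives a barrier of 72.1 kcal/mol in electronic energy above the minimum at the reactant end of the path at ωB97M-V/def2-TZVP//B3LYP-D3(BJ)/def2-SVP in the gas phase. The blind forecast of 43.0 kcal/mol for the barrier in electronic energy above the minimum at the reactant end of the path at ωB97M-V/def2-TZVP//B3LYP-D3(BJ)/def2-SVP in the gas phase was 29.1 kcal/mol too low. And the balance of the step? Here the computed value is a reaction energy of 0.0 kcal/mol in electronic energy between the minima at the two ends of the path at ωB97M-V/def2-TZVP//B3LYP-D3(BJ)/def2-SVP in the gas phase.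

Now to the geometry. The two bonds that break enter as C7-C4 measuring 1.52 Å at the reactant end of the path and C8-C3 measuring 1.53 Å. Where has the new bond on C7 got to at the saddle point? The optimised structure has C7-C3 measuring 2.44 Å at the transition state. The forecast of 2.05 Å for C7-C3 was 0.39 Å too short. Its partner on C7, the bond that breaks, comes with C7-C4 measuring 2.44 Å. For that bond, the forecast of 2.05 Å for C7-C4 was 0.39 Å too short. And on C8? There you find C8-C4 measuring 1.68 Å and C8-C3 measuring 1.68 Å. The two new bonds finish as C7-C3 measuring 1.52 Å at the product end of the path and C8-C4 measuring 1.53 Å.

How far has each bond come in its change? Charges are IAO charges and bond orders are Wiberg bond orders in the IAO basis, at B3LYP-D3(BJ)/def2-SVP. On C7 you see C7-C3 with a bond order of 0.12 at the transition state and C7-C4 with a bond order of 0.12. C8 carries C8-C4 with a bond order of 0.66 and C8-C3 with a bond order of 0.66. In terms of progress, C7-C3 has made 12% of its change in bond order, and C7-C4 has made 88% of its change in bond order. C8-C4 has made 71% of its change in bond order, and C8-C3 has made 29% of its change in bond order. Where does the charge go? C7 holds -0.20 e on C7 at the reactant end of the path and -0.04 e on C7 at the transition state. C8 holds 0.34 e on C8 at the reactant end of the path and 0.18 e on C8 at the transition state. Now put the four bonds side by side. On average the four forming and breaking bonds stand at 50% of their change in bond order. The calculation assigns the step a synchronicity of 0.60 at the transition state. Where on the path does the transition state stand? The blind forecast that the transition state would be central holds: the transition state is central.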